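On seeing `[CH2:11]=[CH:6][CH2:9][O:4][c:10]1cc[c:2](C2CC2)[cH:3][cH:1]1` and `[CH2:9]=[CH:6][CH2:11][C@H:1]1[CH:3]=[C:2](C2CC2)C=C[C:10]1=[O:4]`, the forecaster thought of a pericyclic shift over six atoms. In the drawn structures the allyl group sits on O4, and O4 is bound to the ring carbon C10. C1 is the ring carbon next to C10, and the cyclopropyl group stands on C2, opposite C10 in the six-membered ring. O4-C9 breaks and C1-C11 forms. C10-O4 rises to a double bond, and C9-C6 rises to a double bond, while C6-C11 drops to a single bond. In the product C1 carries four single bonds.

The forecaster reasoned that the ring would give up its cyclic stabilisation in the product, so that the step should cost energy. It reasoned that the carbon-oxygen bond should therefore be loosened further than the carbon-carbon bond would be made. The forecaster judged that both bonds would still be in flux, and it concluded that the transition state should count as central. The cyclopropyl group was thought to be a weak influence through the ring, and the forecaster expected next to nothing from it for barrier or geometry. The boat arrangement was given. The forecaster pictured the allyl fragment as eclipsed over the ring edge, which it expected to add cost through eclipsing and poorer overlap of the developing orbitals. The forecaster assumed a chair value for ethers of this kind as its base, and it expected the boat to lie some way above that. For the geometry the forecaster expected a long forming bond and a stretched breaking bond, and it reasoned that a boat should open both distances beyond those of a chair.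

The geometry comes next, starting with the new carbon-carbon contact. At the boat saddle point, where six of the labelled atoms form a ring, the optimised structure has a C1-C11 distance of 2.29 Å at the transition state; the forecast of 2.30 Å for C1-C11 was 0.01 Å too long, which counts as a hit. For scale, the finished bond shows a C1-C11 distance of 1.57 Å at the product end of the path. The ether bond starts from an O4-C9 distance of 1.42 Å at the reactant end of the path, and the saddle point shows an O4-C9 distance of 2.22 Å at the transition state. On that distance, the forecast of 1.95 Å for O4-C9 was 0.27 Å too short.

How far has each bond changed? Here bond orders are Wiberg bond orders in the IAO basis and charges are IAO charges, at B3LYP-D3(BJ)/def2-SVP. The two contacts carry a C1-C11 bond order of 0.33 at the transition state and an O4-C9 bond order of 0.24. On this scale, C1-C11 has covered 35% of the way to its product bond order, whereas O4-C9 has covered 75% of the way to its product bond order. Around the ring of reacting atoms the calculation finds a C10-O4 bond order of 1.47, a C9-C6 bond order of 1.54 and a C6-C11 bond order of 1.43. Outside that ring, C3-C2 takes part as well, with a C3-C2 bond order of 1.52. The oxygen charge goes from -0.33 e on O4 at the reactant end of the path to -0.46 e on O4 at the transition state. As a whole, the two forming and breaking bonds have made 55% of their change in bond order on average. The blind forecast that the transition state would be central holds: this is a central transition state.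

The remaining question is the height of the saddle point. For the energies, the level is PBE0-D3(BJ)/def2-SVP//B3LYP-D3(BJ)/def2-SVP in the gas phase and the energies are given in free energy (harmonic, 1 M), unless something else is named; a barrier is counted from the minimum at the reactant end of the path. The two ends of the path are separated by a 10.0 kcal/mol reaction energy in free energy (harmonic, 1 M) between the minima at the two ends of the path at PBE0-D3(BJ)/def2-SVP//B3LYP-D3(BJ)/def2-SVP in the gas phase. The climb to the boat saddle point is a barrier in free energy (harmonic, 1 M) above the minimum at the reactant end of the path at PBE0-D3(BJ)/def2-SVP//B3LYP-D3(BJ)/def2-SVP in the gas phase that comes to 40.2 kcal/mol. The blind forecast of 39.0 kcal/mol for the barrier in free energy (harmonic, 1 M) above the minimum at the reactant end of the path at PBE0-D3(BJ)/def2-SVP//B3LYP-D3(BJ)/def2-SVP in the gas phase was 1.2 kcal/mol too low, which counts as a hit.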